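Notes to self: groups at the reacting atoms, read straight off the drawing of `O=C(C(F)(F)F)[C:9]#[N+:8][S-:5].C/[N:3]=[CH:4]/CC(F)F>>C[N:3]1[C:9](C(=O)C(F)(F)F)=[N:8][S:5][C@@H:4]1CC(F)F`.

As drawn, from left to right, this step is a 1,3-dipolar cycloaddition of a nitrile sulfide to an imine.

The nitrile sulfide `O=C([C:9]#[N+:8][S-:5])C(F)(F)F` is a chain of three reacting atoms, C9, N8 and S5, with a triple bond C9-N8 and a single bond N8-S5. N8 carries the formal plus charge and the terminal S5 the formal minus charge. C9 bears a trifluoroacetyl group: a carbonyl carbon attached directly to C9, with a trifluoromethyl group on that carbonyl. S5 carries no substituent at all. The imine `C/[N:3]=[CH:4]/CC(F)F` has its double bond at N3-C4. N3 carries a methyl group. C4 carries one hydrogen and a difluoroethyl group, its methylene joined to C4 and both fluorines on the carbon beyond.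

Two bonds form: C9-N3 joins the carbon end of the nitrile sulfide to the imine nitrogen, and S5-C4 joins the sulfur end to the imine carbon. C9-N8 is drawn triple on the left and double on the right, and N3-C4 drops to a single bond. The product is `C[N:3]1[C:9](C(=O)C(F)(F)F)=[N:8][S:5][C@@H:4]1CC(F)F`, one molecule holding every atom of both partners, and its formal charges are gone. It contains a five-membered ring with one sulfur and two nitrogens in it. N3 ends up with three single bonds and C4 with four. C4 is a new stereocentre, drawn with one defined configuration.

The level is B3LYP-D3(BJ)/def2-SVP in the gas phase, for geometries and harmonic frequencies too; the class is one in which two molecules become one; both reaction energies are differences between the separate, relaxed molecules of the two sides, product side less reactant side. A correction of +3.7 kcal/mol leads from this step's reaction energy of -45.7 kcal/mol in electronic energy to -42.0 kcal/mol with zero-point energy. Every vibration keeps some energy even at absolute zero, its zero-point energy; one molecule made from two has more vibrations than the two had together. Taking every class together, over 22,029 computed steps in which two molecules become one, none larger than 28 non-hydrogen atoms, the median correction is +4.5 kcal/mol, four in five from +3.4 kcal/mol to +5.6 kcal/mol; without a class to go by, the estimate is the electronic reaction energy plus 4.5 kcal/mol, give or take 1.1 kcal/mol. That margin comes from the classes counted, most of them cycloadditions, and holds less often outside them. In this one class 69 steps are counted: median correction +3.9 kcal/mol, four fifths of them between +3.4 kcal/mol and +4.7 kcal/mol; this step's own correction lies inside that range. To estimate the reaction energy with zero-point energy of a further step of this class, add 3.9 kcal/mol to its electronic reaction energy and allow 0.8 kcal/mol (how far that range reaches from its median); the two margins come from how far the corrections scatter; the error of the level itself is in neither. On this step the coarser rule gives -41.2 kcal/mol against -42.0 kcal/mol computed: 0.8 kcal/mol apart, inside the coarser rule's margin of 1.1 kcal/mol. With the class known, -45.7 kcal/mol plus 3.9 kcal/mol comes to -41.8 kcal/mol, which leaves 0.2 kcal/mol to the computed -42.0 kcal/mol, inside the class's margin of 0.8 kcal/mol; the nearer estimate is the class's.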